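Start with what the forecaster could see, and what was hidden from it. It had the drawn structures, the list of bonds that change, the method and the medium; it had no number from the calculation. You can look at the same drawing now: the open chain `N#Cc1ccc(/[CH:5]=[CH:4]/[CH:8]=[CH:2]\[CH:3]=[CH2:6])cc1` becomes the ring compound `N#Cc1ccc([C@@H:5]2[CH2:6][CH:3]=[CH:2][CH:8]=[CH:4]2)cc1`.

What can you read off the drawing? The chain runs from C5 through C4, C8, C2 and C3 to C6, and it holds three double bonds. C5 carries the phenyl ring with the cyano group, and C6 is a methylene end. C6-C5 forms, so a six-membered ring closes. C3-C2 rises to a double bond, and C8-C4 rises to a double bond. C6-C3 drops to a single bond, C2-C8 drops to a single bond, and C4-C5 drops to a single bond.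

How did the forecast get from there to a barrier? The forecaster reasoned that the aryl group would give up its conjugation with the chain end as C5 pyramidalises. It reasoned that the same group could spread out whatever character develops at the chain ends on the way up. The forecaster judged that these two effects should cancel, so the barrier should stay close to that of the bare triene. It expected a small added cost from the aryl group on C5.

And the geometry? The forecaster thought that the new bond should still be long at the top of the path, lengthened a touch by the aryl group. It judged that such a distance would lie midway between the open chain and the finished bond, and that the double bonds would be only partly shifted.

Now to the calculation itself. One convention comes before the energy: barriers are counted from the reactant at its lowest located minimum; unless something else is named they are given in enthalpy, in the gas phase, at B3LYP-D3(BJ)/def2-TZVP//B3LYP-D3(BJ)/def2-SVP. The ring closure comes out with a 27.6 kcal/mol barrier in enthalpy above the reactant at its lowest located minimum at B3LYP-D3(BJ)/def2-TZVP//B3LYP-D3(BJ)/def2-SVP in the gas phase. On that height, the blind forecast of 28.5 kcal/mol for the barrier in enthalpy above the reactant at its lowest located minimum at B3LYP-D3(BJ)/def2-TZVP//B3LYP-D3(BJ)/def2-SVP in the gas phase came out 0.9 kcal/mol too high, which counts as a hit.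

Where do the two chain ends stand at the top? The optimised saddle point has a C6-C5 distance of 2.28 Å at the transition state. The forecast of 2.20 Å for C6-C5 came out 0.08 Å too short, which counts as a hit.

How far have the bonds come by then? A word on the scale: the charges are IAO charges and the bond orders are of Wiberg's kind, in the IAO basis, at B3LYP-D3(BJ)/def2-SVP. The new bond appears as C6-C5 with a bond order of 0.39 at the transition state, and C6-C5 has covered 39% of the way to its product bond order. Along the chain you find C3-C2 with a bond order of 1.45, C8-C4 with a bond order of 1.48 and C6-C3 with a bond order of 1.46. The remaining two are C2-C8 with a bond order of 1.39 and C4-C5 with a bond order of 1.37. As for the place of the saddle point along the path, the blind forecast that the transition state would be central does not hold: the saddle point is early.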